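`COC(=O)C[N+:2]([BH-:4](C)C)=[C:1](C)C>>COC(=O)C[N:2]([B:4](C)C)[CH:1](C)C`

`C[BH-:4](C)[N+:2](C(F)F)=[C:1](C)C>>C[B:4](C)[N:2](C(F)F)[CH:1](C)C`

The pair shown is made of two reactions of a single class: from left to right as drawn, a hydride shift from boron to carbon in the Lewis adduct of a borane and an imine each time.

The single change between the two structures is the group on N2. In the (methoxycarbonyl)methyl member, N2 carries a methylene carbon bearing a methyl ester. In the difluoromethyl member, N2 carries a carbon bearing two fluorines and a hydrogen.

Left-hand side, both members: the adduct. N2 is drawn with a positive charge and a double bond to C1, which carries two methyl groups. B4 is drawn with a negative charge, is bonded to N2, and carries H4 and two methyl groups.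

Right-hand side, both members: a neutral molecule with no formal charges on N2 or B4. The new bond is H4-C1, which the left-hand side lacks. B4-H4 is gone, and C1-N2 drops to a single bond. C1 is now a saturated carbon with the former H4 and its two methyl groups, and B4 has three bonds, to N2 and the two methyl groups.

On both sides, the changed group sits directly on N2, an atom whose bonds change and the link between C1 and B4. Its attached carbon is bonded to N2, and the fluorines or the ester carbon stand further off, on that attached carbon.

Lower means further towards the negative; at 1.0 kcal/mol or less apart, two reaction energies are too close to call; right-hand side less left-hand side, taken between the reactant and the product, each at its lowest located minimum: that is either member's reaction energy; the four reaction energies are electronic energies, computed for the gas phase; the four numbers rest on the structures optimised at B3LYP-D3(BJ)/def2-SVP.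

At B3LYP/def2-SVP the (methoxycarbonyl)methyl member shows a reaction energy of -31.3 kcal/mol, the difluoromethyl member one of -36.6 kcal/mol, so that the difluoromethyl member lies 5.3 kcal/mol lower.

The (methoxycarbonyl)methyl member has a reaction energy of -30.6 kcal/mol at B3LYP-D3(BJ)/def2-SVP, the difluoromethyl member one of -36.3 kcal/mol; the difluoromethyl member's reaction energy is the lower of the two, by 5.7 kcal/mol.

The difference, the difluoromethyl member's reaction energy less the (methoxycarbonyl)methyl member's, is itself a reaction energy: that of a formal exchange, the difluoromethyl member's reaction run forwards and the (methoxycarbonyl)methyl member's run backwards.

Putting B3LYP-D3(BJ)/def2-SVP in place of B3LYP/def2-SVP shifts the (methoxycarbonyl)methyl member's reaction energy by +0.7 kcal/mol and the difluoromethyl member's by +0.3 kcal/mol; the difference between the two changes by 0.4 kcal/mol, from -5.3 kcal/mol to -5.7 kcal/mol.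

Within the class (115 counted pairs from 80 reactions), 0.3 kcal/mol is the median size of a difference's change, 0.4 kcal/mol that of a reaction energy's shift; in eight pairs out of ten the change is 0.6 kcal/mol or less; for the 78 pairs that can be ranked at B3LYP/def2-SVP, the ranking at B3LYP-D3(BJ)/def2-SVP is the same in 73, reversed in none and too close to call in 5; this pair was itself counted.

If the pair is a new one of this class, the difference at B3LYP/def2-SVP is kept as the estimate at B3LYP-D3(BJ)/def2-SVP, with 0.6 kcal/mol either way covering eight cases out of ten; the ranking is kept in 73 of 78 ranked pairs; one reaction energy alone shifts by 0.4 kcal/mol in the median, more than the 0.3 kcal/mol of a difference but short of double; agreement between the two settings is counted; the accuracy of either level is a separate matter.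

Held against that rule, this pair's difference changes by 0.4 kcal/mol, within the rule's 0.6 kcal/mol; the ranking is the same both times: the difluoromethyl member lies lower at B3LYP/def2-SVP and at B3LYP-D3(BJ)/def2-SVP.

How often such an estimate holds was counted on some computed cases of the class; for further cases it may hold less often.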